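Start with the groups on the drawing: `C[Si](C)(C)[c:3]1[cH:1][cH:5]oc(=O)[cH:2]1.FC(F)[C:4]#[CH:8]>>C[Si](C)(C)[C:3]1=[CH:1][C@H:5]2OC(=O)[C@@H:2]1[CH:8]=[C:4]2C(F)F`. The step drawn here, read from left to right, is a Diels-Alder reaction of a 2-pyrone with an alkyne.

On the pyrone, the four ring carbons that take part run C2, C3, C1, C5. C2 bears a hydrogen and is bonded to the carbonyl carbon of the ring ester. C3 bears the trimethylsilyl group, the one substituent on the ring besides the carbonyl oxygen. C1 bears a hydrogen and stands between C3 and C5. C5 bears a hydrogen and is bonded to the ring oxygen. So the two ends of this four-carbon stretch, C2 and C5, are each tied to one side of the ester link, and the silyl group stands on an inner carbon next to C2.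

The partner is a terminal alkyne. C8 carries a hydrogen, and C4 carries the difluoromethyl group.

Two bonds form. C2-C8 joins the carbon beside the carbonyl to the hydrogen-bearing end of the alkyne, and C5-C4 joins the carbon beside the ring oxygen to the alkyne carbon that holds the difluoromethyl group. In the usual drawing of the pyrone, the ring double bonds lie at C2-C3 and C1-C5; each of these drops to a single bond, and C3-C1 rises to a double bond. The triple bond C8-C4 drops to a double bond.

The product holds a new six-membered carbon ring, spanned by the ester link of oxygen and carbonyl carbon. C2 and C5 are the bridgeheads, each with its hydrogen; the trimethylsilyl group stays on C3, the difluoromethyl group on C4.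

Electronic energies in the gas phase, barriers from the separated molecules; both levels on geometries from B3LYP-D3(BJ)/def2-SVP. The barrier of this step: 14.3 kcal/mol at B3LYP-D3(BJ)/def2-SVP; 18.0 kcal/mol at B3LYP-D3(BJ)/def2-TZVP; the move, +3.7 kcal/mol. Eight of ten of the 163 steps of its class computed alike show a move between +2.9 kcal/mol and +4.6 kcal/mol, with a median of +3.7 kcal/mol: this step lies inside that span. Add the class's median to a barrier at B3LYP-D3(BJ)/def2-SVP: in eight of ten or more of these steps the sum lay within 0.9 kcal/mol of the barrier at B3LYP-D3(BJ)/def2-TZVP; on a next step of the class allow for as much. For this step the sum is 18.0 kcal/mol and the barrier at B3LYP-D3(BJ)/def2-TZVP 18.0 kcal/mol: 0.0 kcal/mol apart, within the allowance; without the median added the miss is 3.7 kcal/mol; this step is itself among the 163 steps counted.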